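Look at which groups sit on the reacting atoms in `[CH:7]#[N+:6][CH2-:2].COC(OC)/[CH:8]=[CH:1]\C>>COC(OC)[C@@H:8]1[CH2:2][N:6]=[CH:7][C@@H:1]1C`. On the left stands a three-atom chain. C7 is a terminal carbon with one hydrogen, joined by a triple bond to N6, which carries the positive charge. C2 is a methylene end that carries the negative charge. The alkene has C8 and C1 as its double-bonded pair. C8 bears a carbon with two methoxy groups, and C1 bears a methyl group.

What has to change? The new bond C7-C1 closes one side, the new bond C2-C8 closes the other, N6-C7 drops to a double bond, and C1-C8 drops to a single bond. The product is a five-membered ring holding one nitrogen. The step drawn here, read from left to right, is a 1,3-dipolar cycloaddition of a nitrile ylide to an alkene.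

What would you predict from the drawing alone? The forecaster judged the ylide to be electron-rich and high-lying, and it expected ready addition. The forecaster reasoned that the two groups on the alkene would put the barrier somewhat above that of a bare alkene. The forecaster thought that two new carbon-carbon sigma bonds in place of two pi bonds would make the step exothermic. It expected the substituents and the new ring to trim that energy only slightly.

Now to the numbers. Unless something else is named, an energy here is an electronic energy at ωB97M-V/def2-TZVP on geometries from B3LYP-D3(BJ)/def2-SVP in the gas phase and a barrier is counted from the separated molecules. How high is the climb? The calculation gives an 8.0 kcal/mol barrier in electronic energy above the separated molecules at ωB97M-V/def2-TZVP//B3LYP-D3(BJ)/def2-SVP in the gas phase. As to that climb, the blind forecast of 9.0 kcal/mol for the barrier in electronic energy above the separated molecules at ωB97M-V/def2-TZVP//B3LYP-D3(BJ)/def2-SVP in the gas phase lies 1.0 kcal/mol over the calculated value and counts as a hit.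

Where does the count start? Take the other zero and you read a 12.1 kcal/mol barrier in electronic energy above the complex of the two partners at ωB97M-V/def2-TZVP//B3LYP-D3(BJ)/def2-SVP in the gas phase. Counted from the complex of the two partners the barrier in electronic energy at B3LYP-D3(BJ)/def2-SVP in the gas phase is 5.8 kcal/mol higher than counted from the separated molecules. One caution: in a basis of this size each partner borrows the other's basis functions once the two are close, which lowers the complex and the transition state by a few kcal/mol against the separated molecules (basis-set superposition).

Now keep the structures and change the method. One set of structures, the saddle point and the minima on both sides as optimised at B3LYP-D3(BJ)/def2-SVP, gives a barrier in electronic energy above the separated molecules in the gas phase of 5.3 kcal/mol at B3LYP-D3(BJ)/def2-SVP, 4.2 kcal/mol at B3LYP-D3(BJ)/6-31G(d), 8.3 kcal/mol at M06-2X/def2-TZVP, 8.3 kcal/mol at ωB97X-D/6-311+G(d,p) and 8.0 kcal/mol at ωB97M-V/def2-TZVP. How far does each method move the number? Set against B3LYP-D3(BJ)/def2-SVP, B3LYP-D3(BJ)/6-31G(d)//B3LYP-D3(BJ)/def2-SVP lowers the barrier, counted from the separated molecules, by 1.1 kcal/mol; both barriers are in electronic energy in the gas phase. Then, set against B3LYP-D3(BJ)/def2-SVP, M06-2X/def2-TZVP//B3LYP-D3(BJ)/def2-SVP raises the barrier, counted from the separated molecules, by 3.0 kcal/mol; both barriers are in electronic energy in the gas phase. Finally, set against B3LYP-D3(BJ)/def2-SVP, ωB97X-D/6-311+G(d,p)//B3LYP-D3(BJ)/def2-SVP raises the barrier, counted from the separated molecules, by 3.0 kcal/mol; both barriers are in electronic energy in the gas phase.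

Where does the step lead? You get a reaction energy that comes to -72.3 kcal/mol in electronic energy between the minima at the two ends of the path at ωB97M-V/def2-TZVP//B3LYP-D3(BJ)/def2-SVP in the gas phase. You also find a reaction energy that comes to -64.7 kcal/mol in electronic energy between the minima at the two ends of the path at B3LYP-D3(BJ)/def2-SVP in the gas phase. Next comes a reaction energy that comes to -76.4 kcal/mol in electronic energy between the separate, relaxed molecules of the two sides at ωB97M-V/def2-TZVP//B3LYP-D3(BJ)/def2-SVP in the gas phase. The blind forecast of -58.0 kcal/mol for the reaction energy in electronic energy between the separate, relaxed molecules of the two sides at ωB97M-V/def2-TZVP//B3LYP-D3(BJ)/def2-SVP in the gas phase lies 18.4 kcal/mol over the calculated value.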